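How does this six-membered ring give up carbon dioxide, and which of its bonds goes when?

Good question, and the way in is to stand at the reactant end of the path and read the molecule as drawn. Here is the whole step, with the reacting atoms labelled: `C[C@H:5]1[O:6][C:4](=O)[CH2:7][CH:3]=[C:2]1c1cccc([N+](=O)[O-])c1>>C/[CH:5]=[C:2](/c1cccc([N+](=O)[O-])c1)[CH:3]=[CH2:7].O=[C:4]=[O:6]`.

The step drawn here, read from left to right, is a retro-hetero-Diels-Alder loss of carbon dioxide from a 3,6-dihydro-2-pyranone to a diene.

Take the left side slowly. The ring there has six atoms. Going round it, we pass C5, O6, C4, C7, C3 and C2. C5 carries a methyl group and one hydrogen, and it is bonded to O6 and to C2. C4 is a carbonyl carbon, bonded to O6 and to C7. C7 is a methylene group bonded to C3. C3 and C2 are joined by the ring's double bond, and C2 also carries the benzene ring with its nitro group.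

Now the right side. The carbon dioxide holds C4, O6 and the carbonyl oxygen, so C4 and O6 stay bonded and their links to the rest of the ring have to go. Two bonds break: C7-C4 and C5-O6. O6-C4 rises to a double bond. The four carbons left over, C5, C2, C3 and C7, make up the chain of the diene. Along that chain C7-C3 rises to a double bond, C2-C5 rises to a double bond, and C3-C2 drops to a single bond.

That tells us what has to change, and it leaves the path itself open. Where on the path does the transition state lie? How high is it? And do C5-O6 and C7-C4 change together, or one after the other?

Let us walk it. Unless something else is named, an energy here is an electronic energy at B3LYP-D3(BJ)/def2-SVP in the gas phase, and a barrier is counted from the minimum at the reactant end of the path. Bond orders are Wiberg bond orders in the IAO basis and charges are IAO charges.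

Keep your eye on C7-C4 and C5-O6, the two bonds that break. Stop here and look at both, and at the energy beside them. At 2% of the stretch of the path in which the bonds change the electronic energy at B3LYP-D3(BJ)/def2-SVP in the gas phase is 14.3 kcal/mol above the minimum at the reactant end of the path, with C7-C4 at 1.53 Å (bond order 0.93), C5-O6 at 1.60 Å (0.83).

Next we look for the top of the climb. Where is it? The transition state lies at 55% of the stretch of the path in which the bonds change, and judged by how far the bond changes have come, the transition state is central. In the calculation the climb to that point comes to a 44.5 kcal/mol barrier in electronic energy above the minimum at the reactant end of the path at B3LYP-D3(BJ)/def2-SVP in the gas phase. Beside it stands a 50.3 kcal/mol barrier in electronic energy above the minimum at the reactant end of the path at ωB97M-V/def2-TZVP//B3LYP-D3(BJ)/def2-SVP in the gas phase.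

Now to your other question: does the carbon-oxygen bond at C5 go in step with the carbon-carbon bond at C4? Along the path the bonds change in one stage, and along the path C5-O6 changes before C7-C4. How far along the path does each bond reach the middle of its change? C5-O6 reaches half of its change at 42% of the stretch of the path in which the bonds change, and C7-C4 reaches half of its change at 60% of that stretch.

Go on over the top and look at the same two bonds again. At 74% of the stretch of the path in which the bonds change the electronic energy at B3LYP-D3(BJ)/def2-SVP in the gas phase is 37.7 kcal/mol above the minimum at the reactant end of the path, with C7-C4 at 2.05 Å (bond order 0.28), C5-O6 at 2.33 Å (0.08). The point at 74% of that stretch is not the path's end: its energy stands 35.7 kcal/mol above the minimum at the product end of the path. The step carries a 2.0 kcal/mol reaction energy in electronic energy between the minima at the two ends of the path at B3LYP-D3(BJ)/def2-SVP in the gas phase.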